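The reaction is `C[C:7](C)=[C:1]=O.O=[C:2]=[O:5]>>C[C:7]1(C)[C:2](=O)[O:5][C:1]1=O`. In the ketene `C[C:7](C)=[C:1]=O`, C7 carries two methyl groups and is joined to C1 by a double bond as drawn. C1 in turn carries a doubly bonded oxygen. In `O=[C:2]=[O:5]`, C2 sits between two oxygens, one of which is O5. The product `C[C:7]1(C)[C:2](=O)[O:5][C:1]1=O` is a ring of four atoms, with a carbonyl oxygen on C2 and another on C1.

Which bonds must change can be read off these drawings. C7-C2 forms and C1-O5 forms. C7-C1 drops to a single bond, and C2-O5 drops to a single bond. The four reacting atoms make up a ring of four atoms at the transition state.

What would one expect from the structures alone? The forecaster reasoned that C7 is the electron-rich end of the ketene and that C1 is its electron-poor end. It reasoned that C2 is electrophilic and that the oxygens beside it are weakly nucleophilic. C7 was therefore expected to attack C2, and negative charge gathering on O5 would then be handed to C1 as the ring closes. The forecaster thought that the methyl groups favor this sequence. A free charge-separated species was not expected to be a minimum, so the forecaster pictured a path without an intermediate. The forecaster judged that the reaction should be close to thermoneutral, so that the transition state should lie midway. Both linear partners would have to distort and the match between them was thought to be weak, so the forecaster expected a high barrier.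

Two conventions come in ahead of the numbers. For the energies, what follows is electronic energy at B3LYP-D3(BJ)/def2-SVP in the gas phase wherever nothing else is named, with each barrier counted from the complex of the two partners. For the bonds, by bond order is meant the Wiberg bond order in the IAO basis.

Where do the four atoms stand near the start of the stretch? The distances to look at are those from C7 to C2 and from O5 to C1: 4% into the stretch of the path in which the bonds change, the electronic energy at B3LYP-D3(BJ)/def2-SVP in the gas phase stands at 11.8 kcal/mol above the complex of the two partners; C7-C2 is 2.29 Å long (bond order 0.11), C1-O5 is 2.59 Å long (0.01).

How high is the top of the path? The saddle point of the calculation corresponds to a barrier of 30.6 kcal/mol in electronic energy above the complex of the two partners at B3LYP-D3(BJ)/def2-SVP in the gas phase. A second energy on the same geometry yields a barrier of 30.0 kcal/mol in electronic energy above the complex of the two partners at ωB97M-V/def2-TZVP//B3LYP-D3(BJ)/def2-SVP in the gas phase. The blind forecast of 40.0 kcal/mol for the barrier in electronic energy above the complex of the two partners at B3LYP-D3(BJ)/def2-SVP in the gas phase lies 9.4 kcal/mol over the calculated value.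

Where along the stretch does that top lie? The blind forecast that the transition state would be central holds: judged by how far the bond changes have come, the transition state is central.

What remains to be looked at beyond the top is the closing contact between O5 and C1, next to the carbon-carbon contact: 76% into the stretch of the path in which the bonds change, the electronic energy at B3LYP-D3(BJ)/def2-SVP in the gas phase stands at 19.4 kcal/mol above the complex of the two partners; C7-C2 is 1.56 Å long (bond order 0.85), C1-O5 is 1.80 Å long (0.58).

Do the two new bonds come one by one? Regarding the sequence, the blind forecast that C7-C2 would change before C1-O5 along the path holds: along the path C7-C2 changes before C1-O5.

Does any resting place interrupt the path? As to its shape, the forecast that the path would run in one stage holds: the path runs in one stage.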